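Given the reaction `COC(=O)[C:7](C#N)=[N+:8]=[N-:3].CO[C:2]#[C:1]C>>COC(=O)[C@:7]1(C#N)[N:8]=[N:3][C:2](OC)=[C:1]1C`, how high is its barrier, and how far does that height differ from one setting to the next?

Two bonds have to be made, C7-C1 and N3-C2, and nothing has to break outright. Alongside them, C7-N8 drops to a single bond and C1-C2 drops to a double bond. N8-N3 is drawn as a double bond on both sides of the arrow.

Now take the partners one at a time. In the diazo compound `COC(=O)[C:7](C#N)=[N+:8]=[N-:3]`, C7 carries two groups, the ester group and the cyano group, and its double bond runs to N8. N8 bears the formal positive charge and the terminal N3 bears the formal negative charge. The chain of three atoms therefore has two ends, C7 and N3, and these are the atoms that take up the new bonds.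

In the alkyne `C[C:1]#[C:2]OC`, the triple bond joins C1 and C2. C2 carries the methoxy group and C1 carries the methyl group. Read the labels with care here: C7 bonds to the carbon with the methyl group, and N3 bonds to the carbon with the methoxy group.

The product `COC(=O)[C@:7]1(C#N)[N:8]=[N:3][C:2](OC)=[C:1]1C` is a five-membered ring that runs C7, N8, N3, C2, C1 and back to C7. In it, C7 has four single bonds: to N8, to C1, to the ester carbon and to the cyano carbon. N8 and N3 stand side by side in the ring, and N3 has C2 as its other neighbour. C2 keeps its methoxy group, C1 keeps its methyl group, and the carbon-carbon double bond of the ring lies between these two carbons.

All of this is one reaction step over one saddle point. At the transition state the reacting atoms form a ring of five atoms, and the ester carbonyl group is s-trans to the reacting C7-N8 double bond.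

Energies are electronic, at B3LYP-D3(BJ)/def2-SVP; the barrier is counted from the complex of the two partners; each number in a solvent rests on single points at the gas-phase geometries and is set against the gas phase; 0.5 kcal/mol or less counts as about the same. The calculation finds a barrier of 25.9 kcal/mol in the gas phase for this step. The conductor-like model raises the barrier by 1.6 kcal/mol in acetonitrile and raises it by 0.8 kcal/mol in toluene. SMD raises the barrier by 1.4 kcal/mol in acetonitrile and raises it by 0.5 kcal/mol in toluene: the second counts as about the same as in the gas phase. Which of the two continuum models is used, the conductor-like one or SMD, moves the barrier by no more than 0.5 kcal/mol for either solvent. Charges are IAO charges. The labelled atoms are C7, N8 and N3 of the diazo unit and C1 and C2 of the alkyne, and at them C7-C1 and N3-C2 form, C7-N8 drops to a single bond and C1-C2 drops to a double bond, while N8-N3 stays drawn as a double bond. The labelled atoms bear 0.20 e less charge, whatever its sign, at the transition state than at the reactant end of the path. In every 100 steps computed alike whose labelled atoms bear over 0.10 e less charge, signs aside, at the transition state, acetonitrile in the conductor-like model lowers the barrier in 31, raises it in 33 and leaves it about the same in 36: this step belongs to the 33 with the higher barrier; in SMD acetonitrile raises this step's barrier.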